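`CC(C)(C)/[CH:9]=[CH:3]/[CH2:8][SiH:7](C)C>>CC(C)(C)[C@H:9]([SiH:7](C)C)[CH:3]=[CH2:8]`

`CC(C)C/[CH:9]=[CH:3]/[CH2:8][SiH:7](C)C>>CC(C)C[C@H:9]([CH:3]=[CH2:8])[SiH:7](C)C`

Taken from left to right as drawn, the one reaction is a 1,3-silyl shift of an allylsilane and so is the other.

Both reactions share a three-carbon chain, C9, C3 and C8, and a dimethylsilyl group with its silicon atom Si7. On the left-hand side of each reaction stands an alkene drawn trans: C9 is doubly bonded to C3, and C8 is a methylene carbon that carries Si7. On the right-hand side stands an allylsilane isomer of a particular kind: Si7 is bonded to C9, and C3 and C8 form a vinyl group on C9, with C8 as its terminal methylene. The same bonds change in both reactions: Si7-C9 forms, Si7-C8 breaks, C3-C9 drops to a single bond and C8-C3 rises to a double bond. C9 is an alkene carbon on the left-hand side and a stereocentre on the right-hand side. The one group that is changed is the alkyl group on C9: a tert-butyl group in the tert-butyl member and an isobutyl group in the isobutyl member. On the left-hand side this group stands on C9, an atom whose bonds change, with C3 between it and C8. On the right-hand side it stands on C9 again, beside Si7 on the same carbon.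

Which member has the lower, that is the more negative, reaction energy is said only for differences above 1.0 kcal/mol; both reaction energies are defined alike: the difference between the reactant and the product, each at its lowest located minimum, with the left-hand side subtracted; the four reaction energies are computed at B3LYP-D3(BJ)/def2-SVP for the gas phase; the four numbers rest on the structures optimised at B3LYP-D3(BJ)/def2-SVP, on which the harmonic frequencies are computed at the same level; a molecule's zero-point-corrected energy takes in, beside the electronic energy, the energy that its harmonic vibrations keep at absolute zero.

Taken in electronic energy, the reaction energy is 4.2 kcal/mol in the tert-butyl member's case and 3.2 kcal/mol in the isobutyl member's; the two differ by 1.0 kcal/mol: too close to call.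

In the zero-point-corrected energy, 4.5 kcal/mol is computed as the reaction energy of the tert-butyl member, 3.4 kcal/mol as that of the isobutyl member; the difference comes to 1.1 kcal/mol, and the lower value belongs to the isobutyl member.

Run the isobutyl member's reaction forwards and the tert-butyl member's backwards, on paper: the energy of that exchange is the isobutyl member's reaction energy less the tert-butyl member's.

From electronic energy to the zero-point-corrected energy, +0.3 kcal/mol is the shift of the tert-butyl member's reaction energy and +0.2 kcal/mol that of the isobutyl member's; the difference between the two changes by 0.1 kcal/mol, from -1.0 kcal/mol to -1.1 kcal/mol.

For 241 pairs from 183 reactions of the class, the median sizes are 0.2 kcal/mol for the shift of a reaction energy and 0.2 kcal/mol for the change of a difference; in eight pairs out of ten the change stays at 0.3 kcal/mol or less; 133 pairs can be ranked in electronic energy, and in the zero-point-corrected energy the ranking is unchanged in 120, reversed in none and lost, as too close, in 13; this pair was itself counted.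

Looking ahead to the next pair of this class, the difference in electronic energy is kept as the estimate in the zero-point-corrected energy, with 0.3 kcal/mol either way covering eight cases out of ten; of the 133 ranked pairs the ranking survives in 120; single reaction energies are shifted no more than differences in this class: 0.2 kcal/mol against 0.2 kcal/mol in the median; what is measured is the change of the kind of energy, not the error of the harmonic treatment.

The rule, applied to this pair, misses by 0.1 kcal/mol, within the 0.3 kcal/mol allowed; the call is too close in electronic energy; in the zero-point-corrected energy the lower reaction energy belongs to the isobutyl member.

How often such an estimate holds was counted on some computed cases of the class; for further cases it may hold less often.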